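The ring in which the bonds change at the saddle point has six atoms, and its members can be picked out of the reaction as drawn: `CN(O)[C:6](N)=[O:1].[CH3:3][CH2:9][OH:4]>>[CH2:3]=[CH2:9].CN(O)[C:6](N)([OH:1])[OH:4]`. On the left stand a carbonyl compound, with C6 double-bonded to O1 and carrying two nitrogens, and a two-carbon alcohol, with O4 on C9 and H3 on C3. Walk round the ring and you pass C6, O4, C9, C3, H3 and O1, then come back to C6. Two new bonds form, O4-C6 and H3-O1. Two bonds break, C3-H3 and C9-O4. C6-O1 drops to a single bond and C9-C3 rises to a double bond. What comes off is ethene, `C=C`, and what remains is `CN(O)[C:6](N)([OH:1])[OH:4]`, with two hydroxyl groups and both nitrogens on C6.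

The saddle point and the minima on both sides were optimised at B3LYP-D3(BJ)/def2-SVP, and every other level here is a single point on those geometries. All I want from this is a figure I can use, along with a sense of how much it hangs on the level behind it. How high is the saddle point? How far apart are the numbers from level to level? And what separates the two sides of the reaction?

Start with the climb. Barriers are counted from the separated molecules; unless something else is named they are given in electronic energy, in the gas phase, at B3LYP-D3(BJ)/def2-SVP. The geometry's own level shows a barrier of 66.9 kcal/mol in electronic energy above the separated molecules at B3LYP-D3(BJ)/def2-SVP in the gas phase. The first single point comes in with a barrier of 73.3 kcal/mol in electronic energy above the separated molecules at B3LYP/def2-SVP//B3LYP-D3(BJ)/def2-SVP in the gas phase. The second shows a barrier of 72.4 kcal/mol in electronic energy above the separated molecules at M06-2X/def2-TZVP//B3LYP-D3(BJ)/def2-SVP in the gas phase. The third shows a barrier of 70.4 kcal/mol in electronic energy above the separated molecules at ωB97M-V/def2-TZVP//B3LYP-D3(BJ)/def2-SVP in the gas phase.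

Now the two sides of the reaction. The geometry's own level shows a reaction energy of 25.2 kcal/mol in electronic energy between the separate, relaxed molecules of the two sides at B3LYP-D3(BJ)/def2-SVP in the gas phase. The first single point has a reaction energy of 26.9 kcal/mol in electronic energy between the separate, relaxed molecules of the two sides at B3LYP/def2-SVP//B3LYP-D3(BJ)/def2-SVP in the gas phase. The second has a reaction energy of 21.3 kcal/mol in electronic energy between the separate, relaxed molecules of the two sides at M06-2X/def2-TZVP//B3LYP-D3(BJ)/def2-SVP in the gas phase. The third has a reaction energy of 21.7 kcal/mol in electronic energy between the separate, relaxed molecules of the two sides at ωB97M-V/def2-TZVP//B3LYP-D3(BJ)/def2-SVP in the gas phase.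

That leaves the gaps on the barrier, taken in the same order of levels. First, set against B3LYP-D3(BJ)/def2-SVP, B3LYP/def2-SVP//B3LYP-D3(BJ)/def2-SVP raises the barrier, counted from the separated molecules, by 6.4 kcal/mol, both in electronic energy in the gas phase. Second, set against B3LYP-D3(BJ)/def2-SVP, M06-2X/def2-TZVP//B3LYP-D3(BJ)/def2-SVP raises the barrier, counted from the separated molecules, by 5.5 kcal/mol, both in electronic energy in the gas phase. Third, set against B3LYP-D3(BJ)/def2-SVP, ωB97M-V/def2-TZVP//B3LYP-D3(BJ)/def2-SVP raises the barrier, counted from the separated molecules, by 3.5 kcal/mol, both in electronic energy in the gas phase.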